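Two molecules stand in the drawing: a dienamine, whose amino group sits on an inner carbon of a butadiene chain, and isocyanic acid, a chain of nitrogen, carbon and oxygen.

`C=C[C:6](=[CH2:9])[NH2:8].O=[C:7]=[NH:5]>>[H]/[N:8]=[C:6](/C=C)[CH2:9][C:7](=O)[NH2:5]`

In the product an amide group hangs on a methylene carbon next to an imine that keeps its vinyl group. C9-C7 forms, N5-H8 forms, and N8-H8 breaks.

Partner A is `C=C[C:6](=[CH2:9])[NH2:8]`, which bears H8, C6, N8 and C9, and partner B is `[NH:5]=[C:7]=O`, which bears N5 and C7. In the calculation the reactant end of the path is one complex in which the two partners lie side by side.

Atom by atom, the IAO charge, at B3LYP-D3(BJ)/def2-SVP, in e at the reactant end of the path, then at the transition state, then at the product end: C9 -0.38, -0.32, -0.33; C6 0.12, 0.24, 0.17; N8 -0.50, -0.52, -0.44; H8 0.25, 0.27, 0.27; N5 -0.49, -0.56, -0.49; C7 0.53, 0.43, 0.44.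

C6 is the carbon that bears the amino group, the vinyl group and the terminal methylene group. The computed charges show that among the named atoms C6 has become more positive by 0.12 e on the way to the transition state, more than any other.

Bond by bond, the Wiberg order (IAO basis, at B3LYP-D3(BJ)/def2-SVP) at the reactant end of the path, the transition state, the product end: C9-C7 0.00, 0.57, 0.93; N5-H8 0.02, 0.29, 0.90; N8-H8 0.89, 0.59, 0.00; C9-C6 1.73, 1.29, 1.00; C6-N8 1.14, 1.29, 1.87; C7-N5 1.95, 1.57, 1.22.

C9-C7 joins the methylene end of partner A to the central carbon of partner B, and N5-H8 puts the amino hydrogen on the nitrogen of partner B. The bond orders show that among the bonds that form or break the one furthest along at the transition state is C9-C7, which forms, at 61% of its change in bond order; the one least far along is N5-H8, which forms, at 30%.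

Over the bonds that form or break (C9-C7, N5-H8 and N8-H8), and not over those that only change their order, the synchronicity at the transition state comes to 0.76; at 1 all of them would have gone through the same share of their change in bond order.

The reacting atoms H8, N8, C6, C9, C7 and N5 form a ring of six atoms at the transition state. For the two molecules the calculation finds that to reach its shape at the transition state partner B needs 40.8 kcal/mol of electronic energy and partner A 28.6 kcal/mol at B3LYP-D3(BJ)/def2-SVP in the gas phase: the larger part of the distortion is partner B's. Across C9-C7 and N5-H8 stands an electronic interaction energy of -44.8 kcal/mol between the two distorted partners at the transition state at B3LYP-D3(BJ)/def2-SVP in the gas phase.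

Reactant end of the path, transition state, product end: in that order, the sum of the Wiberg orders of the changing bonds that end at one atom: C6 (C9-C6 and C6-N8): 2.87, 2.58, 2.87, the transition state's the lowest of the three.

For the step that makes the amide group at C7 the calculation gives a barrier in electronic energy above the separated molecules at ωB97M-V/def2-TZVP//B3LYP-D3(BJ)/def2-SVP in the gas phase that comes to 31.2 kcal/mol.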